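Notes to self: in `Cl/[CH:9]=[CH:6]/[CH:1]=[CH2:4].O=C1OCC[C:5]1=[CH2:8]>>O=C1OCC[C@@:5]12[CH2:4][CH:1]=[CH:6][C@H:9](Cl)[CH2:8]2`, the chlorine sits on C9, at the opposite end of the chain from the methylene end C4. C6 and C1 are the two inner carbons. C5 lies in a five-membered ring, directly bonded to the carbonyl carbon of the ester group, and C8 is the methylene end double-bonded to C5.

As drawn, from left to right, this step is a Diels-Alder reaction.

Two bonds form, C4-C5 and C9-C8. C1-C6 rises to a double bond, and C4-C1, C6-C9 and C5-C8 each drop to a single bond. C5 ends up shared by the old five-membered ring and the new six-membered ring. The transition state of this step is exo.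

What could be guessed from the drawing alone? The forecaster reasoned that the ester group would withdraw from the alkene and lower its acceptor orbital. It thought the chlorine would neither help nor hurt much. The forecaster assumed a small cost for the diene to reach the conformer it needs. It expected a barrier typical of an activated dienophile with a monosubstituted diene. The forecaster argued that exchanging two pi bonds for two sigma bonds would govern the reaction energy. It expected the spiro centre and the lost conjugation at the ester group to cost a little. The forecaster judged that the new ring would add next to nothing.

Now the height of the climb. Here the level is ωB97M-V/def2-TZVP//B3LYP-D3(BJ)/def2-SVP in the gas phase, energies are told in electronic energy and a barrier is measured from the separated molecules, save where something else is named. The step faces a barrier that comes to 17.7 kcal/mol above the separated molecules, in electronic energy at ωB97M-V/def2-TZVP//B3LYP-D3(BJ)/def2-SVP in the gas phase. The blind forecast of 18.5 kcal/mol for the barrier in electronic energy above the separated molecules at ωB97M-V/def2-TZVP//B3LYP-D3(BJ)/def2-SVP in the gas phase came out 0.8 kcal/mol too high, which counts as a hit.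

Next I keep the structures and change the method. With the saddle point and the minima on both sides kept as optimised at B3LYP-D3(BJ)/def2-SVP, the barrier in electronic energy above the separated molecules in the gas phase comes to 11.2 kcal/mol at B3LYP-D3(BJ)/def2-SVP, 11.1 kcal/mol at B3LYP-D3(BJ)/6-31G(d), 13.7 kcal/mol at M06-2X/6-31G(d), 15.7 kcal/mol at ωB97X-D/def2-SVP and 17.7 kcal/mol at ωB97M-V/def2-TZVP. Each alternative can also be set against the geometry's own method. To begin with, in electronic energy in the gas phase, the change from B3LYP-D3(BJ)/def2-SVP to B3LYP-D3(BJ)/6-31G(d)//B3LYP-D3(BJ)/def2-SVP moves the barrier, counted from the separated molecules, by 0.1 kcal/mol: the two values count as about the same. Next, in electronic energy in the gas phase, the change from B3LYP-D3(BJ)/def2-SVP to M06-2X/6-31G(d)//B3LYP-D3(BJ)/def2-SVP raises the barrier, counted from the separated molecules, by 2.5 kcal/mol. And finally, in electronic energy in the gas phase, the change from B3LYP-D3(BJ)/def2-SVP to ωB97X-D/def2-SVP//B3LYP-D3(BJ)/def2-SVP raises the barrier, counted from the separated molecules, by 4.5 kcal/mol.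

Where does the step lead? The path closes with a -39.6 kcal/mol reaction energy between the minima at the two ends of the path, in electronic energy at B3LYP-D3(BJ)/def2-SVP in the gas phase. The calculation also has a -43.6 kcal/mol reaction energy between the minima at the two ends of the path, in electronic energy at ωB97M-V/def2-TZVP//B3LYP-D3(BJ)/def2-SVP in the gas phase. The step carries a -49.1 kcal/mol reaction energy between the separate, relaxed molecules of the two sides, in electronic energy at ωB97M-V/def2-TZVP//B3LYP-D3(BJ)/def2-SVP in the gas phase. The blind forecast of -40.0 kcal/mol for the reaction energy in electronic energy between the separate, relaxed molecules of the two sides at ωB97M-V/def2-TZVP//B3LYP-D3(BJ)/def2-SVP in the gas phase came out 9.1 kcal/mol too high.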